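Student: How high is the barrier for this ring closure, and how far does the number differ from one level of theory to the next?

Tutor: Let us begin with the drawing: `COC(=O)[C:2]([C:5](C)=[CH2:1])=[CH2:8].FC(F)[CH:6]=[O:7]>>COC(=O)[C:2]1=[C:5](C)[CH2:1][C@H:6](C(F)F)[O:7][CH2:8]1`. In the diene `[CH2:1]=[C:5](C)[C:2](=[CH2:8])C(=O)OC`, C2 carries the ester group and C5 carries a methyl group, while C1 and C8 are the two bare methylene ends. In the partner `[O:7]=[CH:6]C(F)F`, C6 carries the difluoromethyl group and a hydrogen, and it is double-bonded to O7.

Reading across the arrow, C1-C6 forms and C8-O7 forms. C1-C5 drops to a single bond, C2-C8 drops to a single bond, C6-O7 drops to a single bond, and C5-C2 rises to a double bond. The step drawn here, read from left to right, is a hetero-Diels-Alder reaction of a diene with a heterodienophile.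

The saddle point has the reacting atoms in a ring of six atoms, exo with difluoromethyl as the reference group. It and the minima on both sides were optimised at B3LYP-D3(BJ)/def2-SVP, and each other level is a single point on those geometries. Two questions are open. How high is the barrier at each level? How far does each value lie from the value at the geometry's own level?

We need an energy convention now. What follows is electronic energy at B3LYP-D3(BJ)/def2-SVP in the gas phase, with each barrier counted from the separated molecules, wherever nothing else is named. The optimisation level itself gives an 8.2 kcal/mol barrier above the separated molecules, in electronic energy at B3LYP-D3(BJ)/def2-SVP in the gas phase. With a change of basis set alone, the calculation has a 7.8 kcal/mol barrier above the separated molecules, in electronic energy at B3LYP-D3(BJ)/6-31G(d)//B3LYP-D3(BJ)/def2-SVP in the gas phase. With another functional and another basis set, the saddle point comes out with a 13.4 kcal/mol barrier above the separated molecules, in electronic energy at M06-2X/6-311+G(d,p)//B3LYP-D3(BJ)/def2-SVP in the gas phase.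

Now the reaction energies, taken in the same sequence. The step has a -39.9 kcal/mol reaction energy between the separate, relaxed molecules of the two sides, in electronic energy at B3LYP-D3(BJ)/def2-SVP in the gas phase. Next stands a -39.2 kcal/mol reaction energy between the separate, relaxed molecules of the two sides, in electronic energy at B3LYP-D3(BJ)/6-31G(d)//B3LYP-D3(BJ)/def2-SVP in the gas phase. The last entry is a -40.3 kcal/mol reaction energy between the separate, relaxed molecules of the two sides, in electronic energy at M06-2X/6-311+G(d,p)//B3LYP-D3(BJ)/def2-SVP in the gas phase.

Finally, set each barrier beside the one at the geometry's own level. From B3LYP-D3(BJ)/def2-SVP to B3LYP-D3(BJ)/6-31G(d)//B3LYP-D3(BJ)/def2-SVP the barrier, counted from the separated molecules, moves by 0.4 kcal/mol: the two values count as about the same; both barriers are in electronic energy in the gas phase. For the remaining level, from B3LYP-D3(BJ)/def2-SVP to M06-2X/6-311+G(d,p)//B3LYP-D3(BJ)/def2-SVP the barrier, counted from the separated molecules, rises by 5.2 kcal/mol; both barriers are in electronic energy in the gas phase.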